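Question: how does the step `[N-:9]=[N+:3]=[O:5].C[C:4](C)=[CH:7][N+](=O)[O-]>>C[C:4]1(C)[N:9]=[N:3][O:5][C@@H:7]1[N+](=O)[O-]` run from the reactant end of its path to the product end, and how high is its barrier?

Answer: start with the structures. In `C[C:4](C)=[CH:7][N+](=O)[O-]` the carbon-carbon double bond joins C4 and C7. C4 carries two methyl groups and no hydrogen. C7 carries one hydrogen and the nitro group, whose nitrogen is bonded directly to C7. In `[N-:9]=[N+:3]=[O:5]` three atoms stand in a chain: N9 at one end with a negative formal charge, N3 in the middle with a positive formal charge, and O5 at the other end. N9 and O5 are each bonded to N3 alone.

Reading across the arrow, two bonds form: O5-C7 and N9-C4. O5 attaches to the carbon with the nitro group, and N9 attaches to the carbon with the two methyl groups. O5-N3 drops to a single bond, and C7-C4 drops to a single bond. As drawn, N9 and N3 are joined by a double bond on both sides of the arrow. The product `CC1(C)N=NO[C@@H]1[N+](=O)[O-]` is a five-membered ring, with the two methyl groups still on one carbon and the nitro group and the hydrogen still on the other.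

As drawn, from left to right, this step is a 1,3-dipolar cycloaddition of nitrous oxide to an alkene.

Three things remain to be answered: where the transition state lies, how high it stands, and how far the forming bonds have come there. For the energies below, unless something else is named, an energy here is an electronic energy at B3LYP-D3(BJ)/def2-SVP in the gas phase and a barrier is counted from the complex of the two partners. For the bonds, by bond order is meant the Wiberg bond order in the IAO basis, by charge the IAO charge.

Where does the transition state lie? The transition state is reached at 45% of the stretch of the path in which the bonds change. The atom pairs to look at there are O5 with C7 and N9 with C4, and in the calculation, at 45% of the stretch of the path in which the bonds change, the electronic energy at B3LYP-D3(BJ)/def2-SVP in the gas phase is 33.4 kcal/mol above the complex of the two partners, with O5-C7 at 2.03 Å (bond order 0.36), N9-C4 at 1.95 Å (0.46).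

How high is the barrier? The calculation gives a 33.4 kcal/mol barrier in electronic energy above the complex of the two partners at B3LYP-D3(BJ)/def2-SVP in the gas phase, and beside it stands a 36.4 kcal/mol barrier in electronic energy above the complex of the two partners at ωB97M-V/def2-TZVP//B3LYP-D3(BJ)/def2-SVP in the gas phase.

How far have the forming bonds come at the transition state? At the transition state the two forming bonds stand, on average, at 42% of their change in bond order; under 40% counts as early and over 60% as late, so it is central; the per cent of the stretch measures something else, the place on the way. The path runs in one stage.

Then O5-C7 and N9-C4 are again the bonds to look at: at 97% of the stretch of the path in which the bonds change, the electronic energy at B3LYP-D3(BJ)/def2-SVP in the gas phase is 4.1 kcal/mol above the complex of the two partners, with O5-C7 at 1.49 Å (bond order 0.92), N9-C4 at 1.54 Å (0.91). The point at 97% of that stretch is not the path's end: its energy stands 7.0 kcal/mol above the minimum at the product end of the path. The step comes out with a -2.9 kcal/mol reaction energy in electronic energy between the minima at the two ends of the path at B3LYP-D3(BJ)/def2-SVP in the gas phase. This step's reaction energy is better taken from ωB97M-V/def2-TZVP, which on the same geometries gives -10.5 kcal/mol.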